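What does this step do to its atoms, and how high is its barrier?

Start with the groups on and next to the reacting atoms, as drawn in `[CH:6]#[N+:7][CH2-:9].C[C:5](C(F)(F)F)=[CH2:4]>>C[C@:5]1(C(F)(F)F)[CH2:9][N:7]=[CH:6][CH2:4]1`. The step drawn here, read from left to right, is a 1,3-dipolar cycloaddition of a nitrile ylide to an alkene.

In the ylide `[CH:6]#[N+:7][CH2-:9]`, C6 carries one hydrogen and a triple bond to N7. N7 bears the formal positive charge and links C6 to C9. C9 is a methylene end with two hydrogens and the formal negative charge. Neither end of the ylide carries any group beyond its hydrogens. The alkene `C[C:5](C(F)(F)F)=[CH2:4]` has two different ends. C4 is a bare methylene carbon with two hydrogens. C5 has no hydrogen: it carries a methyl group and a trifluoromethyl group, and the three fluorines stand on the carbon next to C5.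

Now read the pairing from the labels. C6, the CH carbon of the ylide, bonds to C4, the methylene end of the alkene: C6-C4 is a new bond. C9 bonds to C5, the carbon with the two groups: C9-C5 is a new bond. Two bonds form, one at each end of the ylide, and C4-C5 drops to a single bond. No atom leaves, and the two molecules become one.

The product is a five-membered ring of four carbons and one nitrogen, with a double bond between N7 and C6 and no formal charges. C5 now bears a methyl group, a trifluoromethyl group, C4 and C9, four different substituents, and is drawn as a stereocentre of one configuration.

Counted from the separated molecules: electronic energies, gas phase, geometries from B3LYP-D3(BJ)/def2-SVP throughout. This step's barrier is 2.0 kcal/mol at B3LYP-D3(BJ)/def2-SVP and 5.0 kcal/mol at ωB97M-V/def2-TZVP: it moves by +3.0 kcal/mol. The 104 steps of its class computed alike show +2.7 kcal/mol in the median for that change, eight of ten between +2.2 kcal/mol and +3.2 kcal/mol: this step lies inside that span. The barrier at B3LYP-D3(BJ)/def2-SVP with the class's median added came within 0.5 kcal/mol of the barrier at ωB97M-V/def2-TZVP in eight of ten or more of these steps: allow for as much on a next step of the class. On this step itself 2.0 kcal/mol with the median added gives 4.7 kcal/mol, 0.3 kcal/mol from the 5.0 kcal/mol at ωB97M-V/def2-TZVP: within that allowance; taken as it is, the barrier at B3LYP-D3(BJ)/def2-SVP misses that at ωB97M-V/def2-TZVP by 3.0 kcal/mol; this step is itself among the 104 steps counted.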